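`C[CH:5](CO[C:4](C=O)=[CH2:6])[NH2:7]`

Let me start from the bonds. C5-H5 breaks and N7-H7 breaks. C4-H5 forms and C6-H7 forms. That makes two hydrogens that leave one end of the molecule and arrive at the other end.

Here is the reactant with its labels: `C[CH:5](CO[C:4](C=O)=[CH2:6])[NH2:7]`. C5 carries a methyl group, H5, the amino nitrogen N7 and a methylene group that leads on to the ether oxygen. That oxygen sits on C4. C4 also carries the aldehyde group and is doubly bonded to the terminal methylene carbon C6.

Now I move the hydrogens. H5 goes from C5 to C4. H7 goes from N7 to C6. C5-N7 rises to a double bond. C4-C6 drops to a single bond. The amine end becomes an imine, the alkene end becomes saturated, and C6 ends as a methyl group. The product is `[H]/[N:7]=[C:5](/C)CO[CH:4](C=O)[CH3:6]`.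

I count the reacting atoms at the saddle point: C5, H5, C4, C6, H7, N7. They form a ring of six atoms. Both hydrogens change hands in the same step.

The saddle point and the minima on both sides of it were optimised at B3LYP-D3(BJ)/def2-SVP. Every other level is a single point on those geometries. I fix the convention before any energy: barriers are counted from the minimum at the reactant end of the path; unless something else is named they are given in electronic energy, in the gas phase, at B3LYP-D3(BJ)/def2-SVP.

How high is the barrier at the geometry's own level? What do the other levels make of the same saddle point? I take B3LYP with and without its dispersion term, then the two levels with the other basis set: on the geometries optimised at B3LYP-D3(BJ)/def2-SVP, the saddle point's and those of the minima on both sides, the barrier in electronic energy above the minimum at the reactant end of the path in the gas phase comes to 55.1 kcal/mol at B3LYP-D3(BJ)/def2-SVP, 56.8 kcal/mol at B3LYP/def2-SVP, 63.6 kcal/mol at M06-2X/def2-TZVP and 62.3 kcal/mol at ωB97M-V/def2-TZVP.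

What does the step give back between its two minima? At the geometry's own level I find a reaction energy in electronic energy between the minima at the two ends of the path at B3LYP-D3(BJ)/def2-SVP in the gas phase that comes to -7.0 kcal/mol. Next comes a reaction energy in electronic energy between the minima at the two ends of the path at B3LYP/def2-SVP//B3LYP-D3(BJ)/def2-SVP in the gas phase that comes to -7.3 kcal/mol. The third level has a reaction energy in electronic energy between the minima at the two ends of the path at M06-2X/def2-TZVP//B3LYP-D3(BJ)/def2-SVP in the gas phase that comes to -7.4 kcal/mol. The fourth has a reaction energy in electronic energy between the minima at the two ends of the path at ωB97M-V/def2-TZVP//B3LYP-D3(BJ)/def2-SVP in the gas phase that comes to -8.1 kcal/mol.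

Now the shifts in the barrier against the geometry's own level, in the same order. For the dispersion term, at B3LYP-D3(BJ)/def2-SVP, in electronic energy, the D3(BJ) dispersion term lowers the barrier, counted from the minimum at the reactant end of the path, by 1.7 kcal/mol. For the third level, in electronic energy in the gas phase, the change from B3LYP-D3(BJ)/def2-SVP to M06-2X/def2-TZVP//B3LYP-D3(BJ)/def2-SVP raises the barrier, counted from the minimum at the reactant end of the path, by 8.5 kcal/mol. For the fourth, in electronic energy in the gas phase, the change from B3LYP-D3(BJ)/def2-SVP to ωB97M-V/def2-TZVP//B3LYP-D3(BJ)/def2-SVP raises the barrier, counted from the minimum at the reactant end of the path, by 7.2 kcal/mol.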